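What stands on the reacting atoms of `C/[CH:4]=[CH:9]/[CH2:8][O:2]/[CH:3]=[CH:7]\Cc1ccccc1>>C[C@H:4]([CH:9]=[CH2:8])[C@H:7](Cc1ccccc1)[CH:3]=[O:2]`? C4 carries a methyl group and C7 a benzyl group, while C3, C8 and C9 carry only hydrogen and O2 links C3 to C8. Which bonds have to change? C7-C4 forms and O2-C8 breaks. In the drawn product C3-O2 rises to a double bond. C8-C9 rises to a double bond too, and C7-C3 and C9-C4 each drop to a single bond.

As drawn, from left to right, this step is a Claisen-type [3,3]-sigmatropic rearrangement of an allyl vinyl or allyl aryl ether, sulfide or amine.

At the transition state the reacting atoms form a ring of six atoms, and its shape is a boat. What could be said of the climb from the structures alone? The forecaster reasoned that six-membered arrays of this kind should favour a chair. It reasoned that a boat should suffer eclipsing along the forming and breaking bonds. The forecaster expected the methyl and benzyl groups to sit less favourably in the boat. It also expected both groups to ease the barrier somewhat against the parent system. The forecaster concluded that the boat barrier should lie noticeably above a typical chair barrier. The forecaster reasoned that trading a carbon-oxygen single bond and a carbon-carbon double bond for a carbon-oxygen double bond and a carbon-carbon single bond should release energy. It expected the two adjacent substituted centres to temper that release.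

To test any of this, an energy and its convention have to be fixed. The level is ωB97M-V/def2-TZVP//B3LYP-D3(BJ)/def2-SVP in the gas phase, the energies are given in electronic energy and a barrier is counted from the reactant at its lowest located minimum, unless something else is named. How tall is the saddle point, then? The calculation gives a 36.1 kcal/mol barrier above the reactant at its lowest located minimum, in electronic energy at ωB97M-V/def2-TZVP//B3LYP-D3(BJ)/def2-SVP in the gas phase. On that height, the blind forecast of 33.0 kcal/mol for the barrier in electronic energy above the reactant at its lowest located minimum at ωB97M-V/def2-TZVP//B3LYP-D3(BJ)/def2-SVP in the gas phase lies 3.1 kcal/mol under the calculated value.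

Does this figure survive a change in the kind of energy? The first correction brings a 34.5 kcal/mol barrier above the reactant at its lowest located minimum, in electronic energy with zero-point energy at ωB97M-V/def2-TZVP//B3LYP-D3(BJ)/def2-SVP in the gas phase. Next comes a 34.1 kcal/mol barrier above the reactant at its lowest located minimum, in enthalpy at ωB97M-V/def2-TZVP//B3LYP-D3(BJ)/def2-SVP in the gas phase. Free energy gives a 36.3 kcal/mol barrier above the reactant at its lowest located minimum, in free energy (harmonic, 1 atm) at ωB97M-V/def2-TZVP//B3LYP-D3(BJ)/def2-SVP in the gas phase. The other standard state gives a 36.3 kcal/mol barrier above the reactant at its lowest located minimum, in free energy (harmonic, 1 M) at ωB97M-V/def2-TZVP//B3LYP-D3(BJ)/def2-SVP in the gas phase.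

The harmonic picture can be questioned for soft vibrations. The treatment of low modes after Grimme places each vibration's entropy between that of a harmonic oscillator and that of a free rotor, nearer the rotor the softer the vibration, while zero-point energy and enthalpy stay harmonic. That treatment gives a 35.4 kcal/mol barrier above the reactant at its lowest located minimum, in free energy (low modes after Grimme, 1 atm) at ωB97M-V/def2-TZVP//B3LYP-D3(BJ)/def2-SVP in the gas phase. With the other standard state, the calculation has a 35.4 kcal/mol barrier above the reactant at its lowest located minimum, in free energy (low modes after Grimme, 1 M) at ωB97M-V/def2-TZVP//B3LYP-D3(BJ)/def2-SVP in the gas phase.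

And what if the geometries stay and the method changes? Keeping the structures of the saddle point and of the minima on both sides as B3LYP-D3(BJ)/def2-SVP gave them, the barrier in electronic energy above the reactant at its lowest located minimum in the gas phase is 29.4 kcal/mol at B3LYP-D3(BJ)/def2-SVP, 37.3 kcal/mol at M06-2X/6-31G(d), 37.2 kcal/mol at M06-2X/def2-TZVP, 32.0 kcal/mol at PBE0-D3(BJ)/def2-TZVP and 36.1 kcal/mol at ωB97M-V/def2-TZVP. Set against the geometry's own level, in electronic energy in the gas phase, the change from B3LYP-D3(BJ)/def2-SVP to M06-2X/6-31G(d)//B3LYP-D3(BJ)/def2-SVP raises the barrier, counted from the reactant at its lowest located minimum, by 7.9 kcal/mol. Likewise, in electronic energy in the gas phase, the change from B3LYP-D3(BJ)/def2-SVP to M06-2X/def2-TZVP//B3LYP-D3(BJ)/def2-SVP raises the barrier, counted from the reactant at its lowest located minimum, by 7.8 kcal/mol. Next, in electronic energy in the gas phase, the change from B3LYP-D3(BJ)/def2-SVP to PBE0-D3(BJ)/def2-TZVP//B3LYP-D3(BJ)/def2-SVP raises the barrier, counted from the reactant at its lowest located minimum, by 2.6 kcal/mol.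

Where does the step lead? It ends with a -15.7 kcal/mol reaction energy between the minima at the two ends of the path, in electronic energy at ωB97M-V/def2-TZVP//B3LYP-D3(BJ)/def2-SVP in the gas phase. The calculation also has a -15.7 kcal/mol reaction energy between the reactant and the product, each at its lowest located minimum, in electronic energy at ωB97M-V/def2-TZVP//B3LYP-D3(BJ)/def2-SVP in the gas phase. Beside these stands a -13.9 kcal/mol reaction energy between the minima at the two ends of the path, in electronic energy at B3LYP-D3(BJ)/def2-SVP in the gas phase. The blind forecast of -20.0 kcal/mol for the reaction energy in electronic energy between the reactant and the product, each at its lowest located minimum at ωB97M-V/def2-TZVP//B3LYP-D3(BJ)/def2-SVP in the gas phase lies 4.3 kcal/mol under the calculated value.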